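Exam question: follow the step `C[CH:1]=[N+:3]=[N-:7].CC[C:2]#[C:8]C>>CC[C:2]1=[C:8](C)[N:7]=[N:3][C@H:1]1C` from the reactant end of its path to the product end, and say where the transition state lies and how high the barrier is.

Five atoms make up the ring in which the bonds change: C1, N3 and N7 of `C[CH:1]=[N+:3]=[N-:7]`, and C2 and C8 of `C[C:8]#[C:2]CC`. The step drawn here, read from left to right, is a 1,3-dipolar cycloaddition of a diazo compound to an alkyne. In the diazo compound, C1 carries a methyl group and a hydrogen and is joined to N3, the middle nitrogen, which is joined in turn to the terminal N7. C1 and N7 are the two ends of this chain of three atoms. In the alkyne, C2 carries the ethyl group, C8 carries the methyl group, and a triple bond joins the two. The drawing pairs C1 with C2 and N7 with C8, so two new bonds form, C1-C2 and N7-C8. The product `CC[C:2]1=[C:8](C)[N:7]=[N:3][C@H:1]1C` is a ring of five atoms. In that ring, C1 still carries its methyl group and its hydrogen, and C1-N3 drops to a single bond. C2-C8, a triple bond in the alkyne, is a double bond in the product, and C2 and C8 keep their ethyl and methyl groups.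

Open for now are the height of the barrier and the place of the transition state. Here the level is B3LYP-D3(BJ)/def2-SVP in the gas phase, energies are told in electronic energy and a barrier is measured from the complex of the two partners, save where something else is named. The bond orders are of Wiberg's kind, in the IAO basis.

The pairs to watch along the path are C1 with C2 and N7 with C8. 1% into the stretch of the path in which the bonds change, the electronic energy at B3LYP-D3(BJ)/def2-SVP in the gas phase stands at 11.3 kcal/mol above the complex of the two partners; C1-C2 is 2.64 Å long (bond order 0.06), N7-C8 is 2.64 Å long (0.05).

Where does the transition state lie? The transition state lies at 31% of the stretch of the path in which the bonds change. Judged by how far the bond changes have come at the transition state, 26% on average (under 40% early, over 60% late), the transition state is early; the per cent of the stretch says where it lies on the way, which is another measure. The path runs in one stage.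

How high is the barrier? The calculation gives an 18.7 kcal/mol barrier in electronic energy above the complex of the two partners at B3LYP-D3(BJ)/def2-SVP in the gas phase. Beside it stands a 20.6 kcal/mol barrier in electronic energy above the complex of the two partners at ωB97M-V/def2-TZVP//B3LYP-D3(BJ)/def2-SVP in the gas phase.

Back to the same two pairs, C1 with C2 and N7 with C8. 51% into the stretch of the path in which the bonds change, the electronic energy at B3LYP-D3(BJ)/def2-SVP in the gas phase stands at 12.0 kcal/mol above the complex of the two partners; C1-C2 is 2.03 Å long (bond order 0.59), N7-C8 is 2.13 Å long (0.49). The path goes on beyond the point at 51% of that stretch: the energy there is still 60.3 kcal/mol above the minimum at the product end of the path. For the step as drawn, the computed result is a -48.3 kcal/mol reaction energy in electronic energy between the minima at the two ends of the path at B3LYP-D3(BJ)/def2-SVP in the gas phase.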